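What has to be made and what has to be broken in `C/[N:8]=[CH:6]/[CH:3]=[C:2](/c1cccc(Cl)c1)[O:1][C:4](C)=O>>C[N:8](/[CH:6]=[CH:3]\[C:2](c1cccc(Cl)c1)=[O:1])[C:4](C)=O`?

One bond has to be made, N8-C4, and one has to be broken, O1-C4. The step drawn here, read from left to right, is a 1,5-shift of an acyl group from oxygen to nitrogen.

Take the reactant along its open chain, from the nitrogen end. N8 carries a methyl group and is joined by a double bond to C6, a carbon with one hydrogen, which makes this end an imine. C6 is bound to C3, which also carries one hydrogen, and C3 is joined by a double bond to C2. C2 has no hydrogen: it carries a phenyl ring with a chlorine in the meta position, and it carries O1. O1 is the oxygen of an enol acetate, linking C2 to C4, the carbonyl carbon of the acetyl group. C4 carries a methyl group and its own carbonyl oxygen, and it keeps both of them in the product, trading O1 for N8 as its third partner.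

Four further bonds change along the chain between O1 and N8. C6-C3 rises to a double bond, and C2-O1 rises to a double bond. N8-C6 drops to a single bond, and C3-C2 drops to a single bond.

What is new in the product is an amide at N8, which now bears the methyl group, the acetyl group and C6, and a ketone at C2, with O1 as its carbonyl oxygen. Reactant and product are isomers, one molecule on each side, and neither structure carries a formal charge.

Both barriers are electronic energies in the gas phase, counted from the reactant at its lowest located minimum, on geometries from B3LYP-D3(BJ)/def2-SVP. This step's barrier is 7.5 kcal/mol at B3LYP-D3(BJ)/def2-SVP and 10.0 kcal/mol at B3LYP-D3(BJ)/def2-TZVP: it moves by +2.5 kcal/mol. For that change the class's median is +1.9 kcal/mol over 96 steps computed alike; eight of ten lie between +0.8 kcal/mol and +2.5 kcal/mol; this step lies at the upper edge of that span. A next step of this class computed alike: its barrier at B3LYP-D3(BJ)/def2-SVP plus the class's median, give or take 1.1 kcal/mol, is what to expect at B3LYP-D3(BJ)/def2-TZVP: it held in eight of ten or more of these steps. For this step too the sum came within the allowance: 9.4 kcal/mol, 0.6 kcal/mol from its barrier at B3LYP-D3(BJ)/def2-TZVP; with nothing added the two barriers lie 2.5 kcal/mol apart; this step is itself among the 96 steps counted.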